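`c1cncc([CH2:3][C:7][Cl:1])c1`

A: C7 carries Cl1 and is bonded to C3. C3 is a methylene carbon that bears H3 and the pyridine ring.

B: And the step as drawn?

A: It is `c1cncc([CH2:3][C:7][Cl:1])c1>>c1cncc(/[CH:3]=[CH:7]\[Cl:1])c1`. H3 moves from C3 to C7: H3-C7 forms, H3-C3 breaks, and C3-C7 rises to a double bond. The step drawn here, read from left to right, is a 1,2-shift of hydrogen in a singlet carbene.

B: How high is the saddle point on this path? Which of the several kinds of energy supplies the number called the barrier, and from which starting point is it counted?

A: Take one convention to begin with: energies are given in electronic energy at ωB97M-V/def2-TZVP//B3LYP-D3(BJ)/def2-SVP in the gas phase, unless something else is named, and a barrier is counted from the reactant at its lowest located minimum. The calculation gives a barrier of 10.9 kcal/mol in electronic energy above the reactant at its lowest located minimum at ωB97M-V/def2-TZVP//B3LYP-D3(BJ)/def2-SVP in the gas phase.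

B: That is the bare electronic energy. What happens once zero-point energy comes in?

A: The saddle point then stands at a barrier of 9.2 kcal/mol in electronic energy with zero-point energy above the reactant at its lowest located minimum at ωB97M-V/def2-TZVP//B3LYP-D3(BJ)/def2-SVP in the gas phase.

B: And the enthalpy?

A: The enthalpy of activation is the difference in enthalpy between the saddle point and the reactant, with vibrational and thermal terms included. For this step it appears as a barrier of 8.9 kcal/mol in enthalpy above the reactant at its lowest located minimum at ωB97M-V/def2-TZVP//B3LYP-D3(BJ)/def2-SVP in the gas phase.

B: Free energy next?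

A: The harmonic treatment yields a barrier of 9.8 kcal/mol in free energy (harmonic, 1 atm) above the reactant at its lowest located minimum at ωB97M-V/def2-TZVP//B3LYP-D3(BJ)/def2-SVP in the gas phase.

B: What about the low modes?

A: Treated after Grimme, they bring a barrier of 9.6 kcal/mol in free energy (low modes after Grimme, 1 atm) above the reactant at its lowest located minimum at ωB97M-V/def2-TZVP//B3LYP-D3(BJ)/def2-SVP in the gas phase.

B: And the standard state?

A: The harmonic treatment now has a barrier of 9.8 kcal/mol in free energy (harmonic, 1 M) above the reactant at its lowest located minimum at ωB97M-V/def2-TZVP//B3LYP-D3(BJ)/def2-SVP in the gas phase. The treatment after Grimme has a barrier of 9.6 kcal/mol in free energy (low modes after Grimme, 1 M) above the reactant at its lowest located minimum at ωB97M-V/def2-TZVP//B3LYP-D3(BJ)/def2-SVP in the gas phase.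

B: Is there a second starting point for the count?

A: One molecule reacts here, and the end of the path offers a minimum of its own. Counting from it brings a barrier of 10.9 kcal/mol in electronic energy above the minimum at the reactant end of the path at ωB97M-V/def2-TZVP//B3LYP-D3(BJ)/def2-SVP in the gas phase.

B: Where does the step lead?

A: It ends at `Cl/C=C\c1cccnc1`. The step has a reaction energy in electronic energy between the minima at the two ends of the path at ωB97M-V/def2-TZVP//B3LYP-D3(BJ)/def2-SVP in the gas phase that comes to -58.8 kcal/mol. The step shows a reaction energy in electronic energy between the minima at the two ends of the path at B3LYP-D3(BJ)/def2-SVP in the gas phase that comes to -63.9 kcal/mol.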